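Student: When furan and this diphenyl thioketone combine as drawn, which atoms join, what sits on them, and what carries over to a further step of the same kind?

Tutor: Start from the groups at the reacting atoms in the step as drawn, `o1[cH:2][cH:7][cH:1][cH:6]1.c1ccc([C:5](c2ccccc2)=[S:4])cc1>>c1ccc([C:5]2(c3ccccc3)[C@@H:2]3O[C@@H:6]([CH:1]=[CH:7]3)[S:4]2)cc1`. The step drawn here, read from left to right, is a hetero-Diels-Alder reaction of a diene with a thiocarbonyl compound. The diene is furan, `[cH:1]1[cH:7][cH:2]o[cH:6]1`, a five-membered ring of four carbons and one oxygen atom. C2 and C6 are its two carbons bonded to that oxygen, and each bears one hydrogen. C7 stands next to C2 and C1 stands next to C6, each again with one hydrogen. The partner is thiobenzophenone, `[S:4]=[C:5](c1ccccc1)c1ccccc1`, in which C5 bears two phenyl groups and is double-bonded to the sulfur atom S4; S4 carries no other group. The two molecules give one product, `[CH:1]1=[CH:7][C@H:2]2O[C@@H:6]1[S:4][C:5]2(c1ccccc1)c1ccccc1`. On the product side, two bonds are new: C2-C5 forms and C6-S4 forms. No bond breaks. C5-S4 drops to a single bond. In the former furan ring, C2-C7 drops to a single bond and C1-C6 drops to a single bond, while C7-C1 rises to a double bond. C2 now holds its hydrogen, the oxygen atom, C7 and C5. C6 holds its hydrogen, the oxygen atom, C1 and S4. C5 holds its two phenyl groups, C2 and S4. The product has a new six-membered ring, and the oxygen atom spans it as a one-atom bridge.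

One set of geometries, optimised at B3LYP-D3(BJ)/def2-SVP, serves both levels; the comparison is of electronic energies in the gas phase; by reaction energy is meant the difference between the separate, relaxed molecules of the two sides. At B3LYP-D3(BJ)/def2-SVP this step's reaction energy is -1.7 kcal/mol; at ωB97M-V/def2-TZVP it is -7.0 kcal/mol; the shift is -5.3 kcal/mol. Among the 160 steps counted for this class, the shift has its median at -3.8 kcal/mol; -5.9 kcal/mol to -1.6 kcal/mol holds eight of ten; among those counted, this step lies inside that span. On a further step of the class, take 3.8 kcal/mol off the value at B3LYP-D3(BJ)/def2-SVP, and the result estimates that step's reaction energy at ωB97M-V/def2-TZVP, give or take 2.2 kcal/mol (how far that span reaches from its median); the margin is on the shift between the two levels alone, not on how accurate either level is; a margin of more than half the median (2.2 kcal/mol on 3.8 kcal/mol) leaves the sign of the shift settled in eight cases of ten and its size open between -5.9 kcal/mol and -1.6 kcal/mol: what carries over is which way, not how far. Worked on this step, -1.7 kcal/mol less 3.8 kcal/mol makes -5.5 kcal/mol, against -7.0 kcal/mol at ωB97M-V/def2-TZVP, a gap of 1.5 kcal/mol, inside the margin; taken over unchanged, the value at B3LYP-D3(BJ)/def2-SVP would lie 5.3 kcal/mol from the one at ωB97M-V/def2-TZVP.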